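A: The forecaster saw the structures, the bonds that change, the level and the medium, and it saw no number of the calculation. The step as drawn is `C[C:4]1=[CH:7][C:3](=O)[C@H:8]1Cc1ccccc1>>C/[C:4]([CH:7]=[C:3]=O)=[CH:8]/Cc1ccccc1`.

B: What can anyone read off that drawing?

A: The reactant has a four-membered ring. C3 carries the carbonyl oxygen, C4 carries the methyl group, and C8 carries the benzyl group. C3-C8 breaks. C3-C7 rises to a double bond, and C4-C8 rises to a double bond. C7-C4 drops to a single bond.

The step drawn here, read from left to right, is an electrocyclic ring opening of a cyclobutenone to a vinylketene.

B: What did the forecaster make of the barrier?

A: The forecaster reasoned that a full carbon-carbon single bond would have to break. It expected both ring ends to twist on the way to the transition state, and it thought that this would add to the climb.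

B: And could the substituents ease that climb?

A: The forecaster judged that the benzyl group on C8 could help only weakly. It assumed that the methyl group on C4 would do little.

B: Which way should the energy of the whole step go, on that reading?

A: The forecaster argued that opening the small ring and gaining a conjugated system would pay for part of the step. It thought that trading the carbonyl group for a cumulated ketene would cost energy in return. The forecaster concluded that the two ends should be roughly balanced, and it inferred that the transition state would be central.

B: And the bond that breaks?

A: The forecaster expected C3-C8 to be stretched past a normal single-bond length at the transition state, with the twisting of the ring ends partly advanced.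

B: Now the calculation. What kind of path does it have?

A: The path has a single stage, and the saddle point on it has a single imaginary frequency of 541i cm-1.

B: What happens to the bond in the ring that has to go?

A: The optimised structures have C3-C8 measuring 1.57 Å at the reactant end of the path and C3-C8 measuring 2.14 Å at the transition state. The forecast of 2.12 Å for C3-C8 is 0.02 Å shorter than the calculated value and counts as a hit.

B: How do the bond orders look at that point?

A: By bond order is meant the Wiberg bond order in the IAO basis, by charge the IAO charge, at B3LYP-D3(BJ)/def2-SVP. The saddle point has C3-C8 with a bond order of 0.40 at the transition state.

B: And the other three bonds on the list?

A: Beside it stand C3-C7 with a bond order of 1.37, C4-C8 with a bond order of 1.33 and C7-C4 with a bond order of 1.36. C3-C8 has covered 60% of the way to its product bond order.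

B: Where on the path does the transition state sit?

A: The blind forecast that the transition state would be central holds: the transition state is central.

B: What do the two ends of the breaking bond carry?

A: The carbonyl carbon has a charge of 0.37 e on C3 at the reactant end of the path and a charge of 0.40 e on C3 at the transition state. The benzyl-bearing carbon has a charge of -0.15 e on C8 at the reactant end of the path and a charge of -0.22 e on C8 at the transition state.

B: Then the energies, please.

A: Energies are given in enthalpy at ωB97M-V/def2-TZVP//B3LYP-D3(BJ)/def2-SVP in the gas phase, unless something else is named, and a barrier is counted from the minimum at the reactant end of the path. For the two ends, the calculation arrives at a reaction energy in enthalpy between the minima at the two ends of the path at ωB97M-V/def2-TZVP//B3LYP-D3(BJ)/def2-SVP in the gas phase that comes to 1.8 kcal/mol.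

B: And how high is the climb between them?

A: The step faces a 30.7 kcal/mol barrier in enthalpy above the minimum at the reactant end of the path at ωB97M-V/def2-TZVP//B3LYP-D3(BJ)/def2-SVP in the gas phase. The blind forecast of 28.0 kcal/mol for the barrier in enthalpy above the minimum at the reactant end of the path at ωB97M-V/def2-TZVP//B3LYP-D3(BJ)/def2-SVP in the gas phase lies 2.7 kcal/mol under the calculated value.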